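The reactant `COc1ccc(-c2ccc3[c:6]([C:5](=[O:8])[O-:7])[n:10][o:1][c:3]3c2)cc1` is a fused bicycle: a five-membered ring shares an edge with a six-membered ring, and a methoxyphenyl group is attached to the six-membered ring. C6 of the five-membered ring bears the carboxylate group, whose carbon is C5 and whose oxygens are O7 and O8. C6 is bonded to N10, N10 to O1, and O1 to C3, a carbon of the six-membered ring. The formal negative charge stands on O7. The step as drawn is `COc1ccc(-c2ccc3[c:6]([C:5](=[O:8])[O-:7])[n:10][o:1][c:3]3c2)cc1>>COc1ccc(-c2ccc([C:6]#[N:10])[c:3]([O-:1])c2)cc1.[C:5](=[O:8])=[O:7]`. The step drawn here, read from left to right, is a Kemp decarboxylation, in which a 1,2-benzisoxazole-3-carboxylate loses carbon dioxide as the N-O bond breaks, drawn as one step. Two bonds break, C5-C6 and N10-O1. C5 leaves with O7 and O8 as carbon dioxide, and O7-C5 rises to a double bond. C6 and N10 remain as the cyano group. C6-N10 rises to a triple bond. O1 stays on C3 and now carries the negative charge. How high is the saddle point between these two ends? From which starting point is that height counted, how far does the number move from one level to the next, and where does the step end? Throughout, energies are given in electronic energy at ωB97M-V/def2-TZVP//B3LYP-D3(BJ)/ma-def2-SVP (with p functions on hydrogen) in a conductor-like polarizable continuum model of acetonitrile and a barrier is counted from the reactant at its lowest located minimum, unless something else is named; the geometries were optimised in that medium too. One molecule enters the step, so the count starts from that molecule alone. The saddle point has a barrier of 28.3 kcal/mol above the reactant at its lowest located minimum, in electronic energy at ωB97M-V/def2-TZVP//B3LYP-D3(BJ)/ma-def2-SVP (with p functions on hydrogen) in a conductor-like polarizable continuum model of acetonitrile. The minimum at the reactant end of the path is a starting point of its own. That count gives a barrier of 28.3 kcal/mol above the minimum at the reactant end of the path, in electronic energy at ωB97M-V/def2-TZVP//B3LYP-D3(BJ)/ma-def2-SVP (with p functions on hydrogen) in a conductor-like polarizable continuum model of acetonitrile. Next comes the level of theory. Level after level on the same structures (the saddle point and the minima on both sides, from B3LYP-D3(BJ)/ma-def2-SVP (with p functions on hydrogen)), the barrier in electronic energy above the reactant at its lowest located minimum in a conductor-like polarizable continuum model of acetonitrile reads 20.8 kcal/mol at B3LYP-D3(BJ)/ma-def2-SVP (with p functions on hydrogen), 17.9 kcal/mol at B3LYP-D3(BJ)/def2-TZVP, 25.0 kcal/mol at PBE0-D3(BJ)/def2-TZVP and 28.3 kcal/mol at ωB97M-V/def2-TZVP. Where does the step lead? The step has a reaction energy of -24.4 kcal/mol between the minima at the two ends of the path, in electronic energy at ωB97M-V/def2-TZVP//B3LYP-D3(BJ)/ma-def2-SVP (with p functions on hydrogen) in a conductor-like polarizable continuum model of acetonitrile. It also has a reaction energy of -22.7 kcal/mol between the minima at the two ends of the path, in electronic energy at B3LYP-D3(BJ)/ma-def2-SVP (with p functions on hydrogen) in a conductor-like polarizable continuum model of acetonitrile.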